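I start from the drawing and from what sits on the reacting atoms: `c1ccc(-[c:6]2[c:10]([O:3][CH2:11][CH:4]=[CH2:7])cc[cH:9][cH:1]2)nc1>>C1=C[CH:9]=[CH:1][C@:6](c2ccccn2)([CH2:7][CH:4]=[CH2:11])[C:10]1=[O:3]`. O3 sits on the ring carbon C10. O3 also carries the allyl chain, with C11 as the methylene end bound to it, C4 in the middle and C7 as the terminal carbon. C6 is the ring neighbour of C10. C6 carries the pyridyl ring. On the left C6 bears no hydrogen. On the right C6 holds four carbons: C10, C1, C7 and the pyridyl carbon. So I have a quaternary carbon next to a ketone at C10.

Now the bonds, one by one. C6-C7 forms. O3-C11 breaks. C4-C7 drops to a single bond, and C11-C4 rises to a double bond. C10-O3 rises to a double bond. C6-C10 drops to a single bond. C1-C6 drops to a single bond, and C9-C1 rises to a double bond.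

The step drawn here, read from left to right, is a Claisen-type [3,3]-sigmatropic rearrangement of an allyl vinyl or allyl aryl ether, sulfide or amine.

By bond order is meant the Wiberg bond order in the IAO basis, by charge the IAO charge.

The forecaster reasoned that the loss of the benzene ring and the new quaternary centre at C6 would push the barrier upward. The forecaster reasoned that the same two features would make the transition state late. The forecaster reasoned that the carbon-oxygen bond O3-C11 would change earlier than C6-C7. The forecaster expected one stage, with a single transition state and no intermediate.

Time to walk the path. What follows is electronic energy at B3LYP-D3(BJ)/def2-SVP in the gas phase, with each barrier counted from the minimum at the reactant end of the path, wherever nothing else is named.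

The two bonds to watch are C6-C7 and O3-C11. In the calculation, at 26% of the stretch of the path in which the bonds change, the electronic energy at B3LYP-D3(BJ)/def2-SVP in the gas phase is 23.7 kcal/mol above the minimum at the reactant end of the path, with C6-C7 at 2.51 Å (bond order 0.11), O3-C11 at 1.89 Å (0.56).

Where is the top of the path? The transition state is reached at 54% of the stretch of the path in which the bonds change.

How high is that top? One answer is a 36.2 kcal/mol barrier at ωB97M-V/def2-TZVP//B3LYP-D3(BJ)/def2-SVP in the gas phase, in electronic energy, above the minimum at the reactant end of the path. The path's own answer is a 29.4 kcal/mol barrier at B3LYP-D3(BJ)/def2-SVP in the gas phase, in electronic energy, above the minimum at the reactant end of the path. The blind forecast of 34.0 kcal/mol for the barrier in electronic energy above the minimum at the reactant end of the path at B3LYP-D3(BJ)/def2-SVP in the gas phase was 4.6 kcal/mol too high.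

On the place of the saddle point, the blind forecast that the transition state would be late does not hold: the two forming and breaking bonds have made 55% of their change in bond order at the transition state, on average: by that measure (under 40% early, over 60% late) it is central; where it lies on the way, in per cent of the stretch, is another measure.

Do C6-C7 and O3-C11 move at once or one after the other? The blind forecast that O3-C11 would change before C6-C7 along the path holds: along the path O3-C11 changes before C6-C7. I pin it down bond by bond: O3-C11 is half changed at 33% of the stretch of the path in which the bonds change, and C6-C7 is half changed at 65% of that stretch.

As for the overall form of the path, the blind forecast that the path would run in one stage holds: along the path the bonds change in one stage. The six-atom ring at the transition state has the chair shape.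

Then I read C6-C7 and O3-C11 once more. At 98% of the stretch of the path in which the bonds change, the electronic energy at B3LYP-D3(BJ)/def2-SVP in the gas phase is 18.4 kcal/mol above the minimum at the reactant end of the path, with C6-C7 at 1.67 Å (bond order 0.83), O3-C11 at 2.62 Å (0.03).

At 98% of that stretch the path is not yet at its end: the energy there lies 4.9 kcal/mol above the minimum at the product end of the path. The calculation gives a 13.5 kcal/mol reaction energy at B3LYP-D3(BJ)/def2-SVP in the gas phase, in electronic energy, between the minima at the two ends of the path.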